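How far have the three changing bonds come when this step reaches its transition state? I start from the drawing: `C[C:6](C)=[O+:7][O-:8].Clc1ccccc1CC[SH:5]>>C[C:6](C)([O:7][OH:8])[S:5]CCc1ccccc1Cl`. As drawn, from left to right, this step is an addition of the S-H bond of a single thiol molecule across a carbonyl oxide, computed in the gas phase. Partner A is `C[C:6](C)=[O+:7][O-:8]`, which bears C6, O7 and O8, and partner B is `[SH:5]CCc1ccccc1Cl`, which bears H5 and S5.

I read off the changes. C6-S5 forms. O8-H5 forms. S5-H5 breaks. H5 travels from S5 to O8, and C6-O7 drops to a single bond. C6 carries two methyl groups. In the drawing, O7 has a formal plus charge and O8 a formal minus charge. S5 sits on a two-carbon chain, and that chain ends at a benzene ring with a chlorine ortho to it. Three things stay open for me. Where does the transition state lie? Which partner gives up electrons? What does it cost to bend each one into shape?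

I take the geometry now. The path starts from S5-H5 at 1.36 Å at the reactant end of the path. The saddle point shows lengths of 2.62 Å for C6-S5 and 1.58 Å for O8-H5 and 1.45 Å for S5-H5 at the transition state. Next I need a measure of progress. The charges are IAO charges and the bond orders are of Wiberg's kind, in the IAO basis, at B3LYP-D3(BJ)/def2-SVP. C6-S5 stands at 27% of its change in bond order at the transition state. O8-H5 stands at 21% of its change in bond order. S5-H5 stands at 19% of its change in bond order. I commit to the average: the three forming and breaking bonds have made 22% of their change in bond order on average. I place the point on the path: this is an early transition state.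

Do the two bonds to H5 move as a pair? Along the path O8-H5 and S5-H5 change together. Does the path break into stages? Along the path the bonds change in one stage.

Now the electrons. Partner B has given up 0.05 e of charge at the transition state, and partner A has taken up 0.05 e of charge at the transition state. And the orbitals? The gap from the HOMO of partner B to the LUMO of partner A at B3LYP-D3(BJ)/def2-SVP, 4.8 eV, is smaller than the gap from the HOMO of partner A to the LUMO of partner B at B3LYP-D3(BJ)/def2-SVP, 5.5 eV.

Energies come next. The level is M06-2X/def2-TZVP//B3LYP-D3(BJ)/def2-SVP in the gas phase, the energies are given in enthalpy and a barrier is counted from the complex of the two partners, unless something else is named. What does the bending cost? The electronic distortion energy of partner A at B3LYP-D3(BJ)/def2-SVP in the gas phase, 10.5 kcal/mol, is larger than that of partner B, 5.1 kcal/mol. Between the bent partners the calculation finds an electronic interaction energy of -24.8 kcal/mol between the two distorted partners at the transition state at B3LYP-D3(BJ)/def2-SVP in the gas phase.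

How high is the climb? The calculation gives a barrier of 4.8 kcal/mol above the complex of the two partners, in enthalpy at M06-2X/def2-TZVP//B3LYP-D3(BJ)/def2-SVP in the gas phase. Where does the step end? I finish with a reaction energy of -33.1 kcal/mol between the minima at the two ends of the path, in enthalpy at M06-2X/def2-TZVP//B3LYP-D3(BJ)/def2-SVP in the gas phase.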